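Look at what sits on the reacting atoms in `C=[CH:3][CH:5]=O.C/[CH:6]=[CH:1]\O>>C=[CH:3][CH:6](C)[CH:1](O)[CH:5]=O`. The first molecule is acrolein: C5 is the aldehyde carbon, bearing one hydrogen and a doubly bonded oxygen, and C3, right beside it, is the inner carbon of the vinyl group, bearing one hydrogen and joined to a methylene end. The second molecule is an enol: C1 bears the hydroxyl group, C6 bears a methyl group, each of the two carbons has one hydrogen, and the two groups are drawn cis across the double bond. By its class are meant the steps of two public data sets, computed anew, that share its pattern of bonds formed, broken and changed in order between the same elements.

So what happens to these four carbons? Two carbon-carbon bonds form and one breaks. In acrolein, C5-C3 breaks, which parts the aldehyde carbon from the vinyl group. The enol's double bond enters that gap: C1-C5 forms, joining the hydroxyl-bearing carbon to the aldehyde carbon, and C6-C3 forms, joining the methyl-bearing carbon to the vinyl group. C1-C6 drops to a single bond. Does any hydrogen change its place? None does, and the hydroxyl group stays whole. The aldehyde's carbon-oxygen double bond and the vinyl group's carbon-carbon double bond are drawn alike on both sides. At the saddle point, C1, C5, C3 and C6 form a ring of four atoms.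

What is new in the product? Two molecules have become one open chain, in which C1 now bears the hydroxyl group and the aldehyde group, and C6 now bears the methyl group and the vinyl group.

The geometries come from B3LYP-D3(BJ)/def2-SVP; the barriers, electronic energies in the gas phase, count from the separated molecules. From B3LYP/def2-SVP to B3LYP-D3(BJ)/def2-SVP this step's barrier goes from 59.6 kcal/mol to 53.2 kcal/mol: by -6.4 kcal/mol. Over 189 steps of the class, computed alike, that change has a median of -7.1 kcal/mol; its middle eight tenths run from -8.6 kcal/mol to -5.6 kcal/mol: this step lies inside that span. What to allow for on a next step of this class computed alike: 1.5 kcal/mol around the barrier at B3LYP/def2-SVP with the class's median added, as in eight of ten or more of these steps. For this step too the sum came within the allowance: 52.5 kcal/mol, 0.7 kcal/mol from its barrier at B3LYP-D3(BJ)/def2-SVP; taken as it is, the barrier at B3LYP/def2-SVP misses that at B3LYP-D3(BJ)/def2-SVP by 6.4 kcal/mol; this step is one of the 189 steps counted.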